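`COC(=O)[N-:7]/[N+:3](C)=[N:2]/C.COC[C:5]#[CH:9]`

Study notes, starting from what sits where. N7 carries the ester group and a formal negative charge. N3 is the central nitrogen, with a formal positive charge and a methyl group. N2 is the far end of the chain and carries a methyl group too. On the alkyne, C5 bears the methoxymethyl group, and C9 is the terminal carbon with its hydrogen.

The reaction as drawn: `COC(=O)[N-:7]/[N+:3](C)=[N:2]/C.COC[C:5]#[CH:9]>>COC[C:5]1=[CH:9][N:2](C)[N:3](C)[N:7]1C(=O)OC`

As drawn, from left to right, this step is a 1,3-dipolar cycloaddition of an azimine to an alkyne.

Reading the drawing, N2-C9 and N7-C5 are the two new bonds, N2-N3 drops to a single bond, and C5-C9 drops from a triple to a double bond. The product ring has five atoms: N2, N3, N7, C5 and C9.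

The forecaster reasoned that the ester group on N7 would spread the negative charge and temper that end. The alkyne should be nearly unactivated, with the methoxymethyl group only weakly withdrawing. The forecaster judged the pairing polar but unactivated and drew its barrier from that. For the reaction energy, the forecaster reasoned that two pi bonds would be traded for two new sigma bonds. It expected the three adjacent ring nitrogens and the lost delocalisation of the anion to trim the gain.

Now the height of the saddle point. Energies are given in electronic energy at ωB97M-V/def2-TZVP//B3LYP-D3(BJ)/def2-SVP in the gas phase, unless something else is named, and a barrier is counted from the separated molecules. The starting figure on my ladder of energy kinds is a 9.3 kcal/mol barrier in electronic energy above the separated molecules at ωB97M-V/def2-TZVP//B3LYP-D3(BJ)/def2-SVP in the gas phase. The blind forecast of 18.0 kcal/mol for the barrier in electronic energy above the separated molecules at ωB97M-V/def2-TZVP//B3LYP-D3(BJ)/def2-SVP in the gas phase lies 8.7 kcal/mol over the calculated value.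

Next on the ladder comes a 10.3 kcal/mol barrier in electronic energy with zero-point energy above the separated molecules at ωB97M-V/def2-TZVP//B3LYP-D3(BJ)/def2-SVP in the gas phase. After that stands a 9.8 kcal/mol barrier in enthalpy above the separated molecules at ωB97M-V/def2-TZVP//B3LYP-D3(BJ)/def2-SVP in the gas phase. Then the ladder reaches a 23.6 kcal/mol barrier in free energy (harmonic, 1 atm) above the separated molecules at ωB97M-V/def2-TZVP//B3LYP-D3(BJ)/def2-SVP in the gas phase. Worth keeping as a separate note: going from electronic energy to free energy (harmonic, 1 atm) at B3LYP-D3(BJ)/def2-SVP in the gas phase raises the barrier, counted from the separated molecules, by 14.3 kcal/mol. The low-mode treatment gives a 24.1 kcal/mol barrier in free energy (low modes after Grimme, 1 atm) above the separated molecules at ωB97M-V/def2-TZVP//B3LYP-D3(BJ)/def2-SVP in the gas phase.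

The standard state of a free energy is the reference concentration of each species, and for dissolved molecules that reference is a fixed amount per litre, where a gas takes a fixed pressure. On that reference the calculation places a 21.7 kcal/mol barrier in free energy (harmonic, 1 M) above the separated molecules at ωB97M-V/def2-TZVP//B3LYP-D3(BJ)/def2-SVP in the gas phase. The low-mode counterpart is a 22.2 kcal/mol barrier in free energy (low modes after Grimme, 1 M) above the separated molecules at ωB97M-V/def2-TZVP//B3LYP-D3(BJ)/def2-SVP in the gas phase.

Now where the step leads. The path ends with a reaction energy in electronic energy between the minima at the two ends of the path at ωB97M-V/def2-TZVP//B3LYP-D3(BJ)/def2-SVP in the gas phase that comes to -50.1 kcal/mol. The geometry method has a reaction energy in electronic energy between the minima at the two ends of the path at B3LYP-D3(BJ)/def2-SVP in the gas phase that comes to -50.3 kcal/mol. The two sides as separate molecules show a reaction energy in electronic energy between the separate, relaxed molecules of the two sides at ωB97M-V/def2-TZVP//B3LYP-D3(BJ)/def2-SVP in the gas phase that comes to -64.2 kcal/mol. The blind forecast of -46.0 kcal/mol for the reaction energy in electronic energy between the separate, relaxed molecules of the two sides at ωB97M-V/def2-TZVP//B3LYP-D3(BJ)/def2-SVP in the gas phase lies 18.2 kcal/mol over the calculated value.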